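Note to self, start with what sits around the reacting atoms in `CC(=O)OC[C:1]#[C:4][CH2:8][O:9][S:3]C(C)(C)C>>CC(=O)OC[C:1](=[C:4]=[CH2:8])[S@@:3](C(C)(C)C)=[O:9]`: C1 is one end of the alkyne and carries a methylene bearing the acetate ester, C4 is the other alkyne carbon, and C8 beside it is a methylene bonded to O9. O9 is bonded to S3, and S3 carries a tert-butyl group.

As drawn, from left to right, this step is a [2,3]-sigmatropic rearrangement of a propargylic sulfenate to an allenyl sulfoxide.

Along the chain, C1 and S3 are separated by C4, C8 and O9. The bond C1-S3 forms and C8-O9 breaks. At the saddle point the reacting atoms C1, C4, C8, O9 and S3 form a ring of five atoms. C1-C4 is drawn triple in the reactant and double in the product. C4-C8 rises to a double bond, and so does O9-S3. What's new in `[CH2:8]=[C:4]=[C:1](COC(C)=O)[S@:3](=[O:9])C(C)(C)C`: an allene running through C1, C4 and C8, with C8 as its terminal methylene, and a sulfoxide sulfur, S3, bearing O9, C1 and the tert-butyl group, drawn with a defined configuration.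

On geometries from B3LYP-D3(BJ)/def2-SVP throughout: electronic energies in the gas phase, with barriers from the reactant at its lowest located minimum. Between B3LYP-D3(BJ)/def2-SVP and ωB97M-V/def2-TZVP this step's barrier moves by -1.8 kcal/mol: from 19.9 kcal/mol to 18.1 kcal/mol. In its class 138 steps are computed alike, median move +1.5 kcal/mol; eight of ten of those steps lie between -0.5 kcal/mol and +4.0 kcal/mol: this step lies under the lower end of that span. The class moves by +1.5 kcal/mol in the median, by less than its allowance; on a single step the median may help or not; the ωB97M-V/def2-TZVP barrier of a next step computed alike is estimated from its B3LYP-D3(BJ)/def2-SVP barrier by adding the class's median, and 2.5 kcal/mol is the allowance: no fewer than eight of ten counted steps lay within the allowance. If nothing is added, this step's barrier at B3LYP-D3(BJ)/def2-SVP is 1.8 kcal/mol off the one at ωB97M-V/def2-TZVP; after the median is added the sum, 21.4 kcal/mol, stands 3.3 kcal/mol away, outside the allowance; on this step the median added makes the miss larger, not smaller. This step is not among the 138 steps counted.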